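Look at the drawing with me and find the bonds that have to change: `C[C@H]1[C@H]([N+](=O)[O-])[C@@H:4]2[CH:1]=[N:6][C@H:8]1[N:5]=[N:3]2>>C[C@H]1[C@H]([N+](=O)[O-])[CH:4]=[CH:1][N:6]=[CH:8]1.[N:3]#[N:5]`. Two bonds have to break, C4-N3 and N5-C8, and no new bond forms. N3 and N5 leave as dinitrogen, so N3-N5 rises to a triple bond. In the ring, C4-C1 rises to a double bond, C8-N6 rises to a double bond, and N6-C1 drops to a single bond. What stays behind is a six-membered ring carrying the methyl and nitro groups.

The step drawn here, read from left to right, is a retro-Diels-Alder loss of dinitrogen from the bridged adduct of an azine and an alkene or allene.

How high is the saddle point between these two ends? How far does that figure move when you change the kind of energy, and how far when you change the method or the medium?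

Before any figure, fix the convention: energies are given in electronic energy at ωB97M-V/def2-TZVP//B3LYP-D3(BJ)/def2-SVP in the gas phase and a barrier is counted from the reactant at its lowest located minimum, unless something else is named. The calculation places the saddle point at a 10.8 kcal/mol barrier at ωB97M-V/def2-TZVP//B3LYP-D3(BJ)/def2-SVP in the gas phase, in electronic energy, above the reactant at its lowest located minimum.

Now walk through the kinds of energy. Zero-point energy is the vibrational energy that a molecule retains even in its lowest quantum state. With that term included, you have an 8.8 kcal/mol barrier at ωB97M-V/def2-TZVP//B3LYP-D3(BJ)/def2-SVP in the gas phase, in electronic energy with zero-point energy, above the reactant at its lowest located minimum. What about enthalpy? Here you find a 9.1 kcal/mol barrier at ωB97M-V/def2-TZVP//B3LYP-D3(BJ)/def2-SVP in the gas phase, in enthalpy, above the reactant at its lowest located minimum. Free energy comes next, with an 8.4 kcal/mol barrier at ωB97M-V/def2-TZVP//B3LYP-D3(BJ)/def2-SVP in the gas phase, in free energy (harmonic, 1 atm), above the reactant at its lowest located minimum. Change the standard state, and the figure is an 8.4 kcal/mol barrier at ωB97M-V/def2-TZVP//B3LYP-D3(BJ)/def2-SVP in the gas phase, in free energy (harmonic, 1 M), above the reactant at its lowest located minimum. Take the low modes next, and you read an 8.5 kcal/mol barrier at ωB97M-V/def2-TZVP//B3LYP-D3(BJ)/def2-SVP in the gas phase, in free energy (low modes after Grimme, 1 atm), above the reactant at its lowest located minimum. With the other standard state again, you have an 8.5 kcal/mol barrier at ωB97M-V/def2-TZVP//B3LYP-D3(BJ)/def2-SVP in the gas phase, in free energy (low modes after Grimme, 1 M), above the reactant at its lowest located minimum. Make the same comparison on the level of the geometries, and at B3LYP-D3(BJ)/def2-SVP in the gas phase, free energy (harmonic, 1 atm) in place of electronic energy lowers the barrier, counted from the reactant at its lowest located minimum, by 2.4 kcal/mol.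

Now keep the structures and swap the method. On the geometries optimised at B3LYP-D3(BJ)/def2-SVP, the saddle point's and those of the minima on both sides, the barrier in electronic energy above the reactant at its lowest located minimum in the gas phase comes to 7.1 kcal/mol at B3LYP-D3(BJ)/def2-SVP, 10.6 kcal/mol at PBE0-D3(BJ)/def2-SVP, 10.8 kcal/mol at ωB97X-D/6-311+G(d,p) and 10.8 kcal/mol at ωB97M-V/def2-TZVP. What do those gaps look like as shifts? With B3LYP-D3(BJ)/def2-SVP as the reference, PBE0-D3(BJ)/def2-SVP//B3LYP-D3(BJ)/def2-SVP gives a barrier, counted from the reactant at its lowest located minimum, that is 3.5 kcal/mol higher, in electronic energy in the gas phase. Next, with B3LYP-D3(BJ)/def2-SVP as the reference, ωB97X-D/6-311+G(d,p)//B3LYP-D3(BJ)/def2-SVP gives a barrier, counted from the reactant at its lowest located minimum, that is 3.7 kcal/mol higher, in electronic energy in the gas phase.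

And the medium? Take toluene: going from the gas phase to a conductor-like polarizable continuum model of toluene at B3LYP-D3(BJ)/def2-SVP, in electronic energy, moves the barrier, counted from the reactant at its lowest located minimum, by 0.9 kcal/mol: the two values count as about the same. With the second model, going from the gas phase to the SMD (solvation model based on density) continuum model of toluene at B3LYP-D3(BJ)/def2-SVP, in electronic energy, moves the barrier, counted from the reactant at its lowest located minimum, by 0.9 kcal/mol: the two values count as about the same. Now acetonitrile: going from the gas phase to a conductor-like polarizable continuum model of acetonitrile at B3LYP-D3(BJ)/def2-SVP, in electronic energy, raises the barrier, counted from the reactant at its lowest located minimum, by 1.5 kcal/mol. With its second model, going from the gas phase to the SMD (solvation model based on density) continuum model of acetonitrile at B3LYP-D3(BJ)/def2-SVP, in electronic energy, raises the barrier, counted from the reactant at its lowest located minimum, by 2.1 kcal/mol.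

Where does the step lead?

The path shows a -34.8 kcal/mol reaction energy at B3LYP-D3(BJ)/def2-SVP in the gas phase, in electronic energy, between the minima at the two ends of the path.

It ends with a -36.8 kcal/mol reaction energy at ωB97M-V/def2-TZVP//B3LYP-D3(BJ)/def2-SVP in the gas phase, in electronic energy, between the minima at the two ends of the path.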